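Let us begin at the reactant end of the path, before any bond has started to change. You have this reaction in front of you: `CO[Si](OC)(OC)[C:7](/[CH:8]=[CH:6]\[CH:1]=[CH2:2])=[O:4]>>CO[Si](OC)(OC)[C:7]1=[CH:8][CH:6]=[CH:1][CH2:2][O:4]1`. As drawn, from left to right, this step is a 6 pi electrocyclic ring closure.

What is the molecule on the left? It is an open chain, and you can read it off atom by atom, starting from the oxygen. O4 is doubly bonded to C7, C7 is singly bonded to C8, C8 is doubly bonded to C6, C6 is singly bonded to C1, and C1 is doubly bonded to C2. That gives you three double bonds in a row, separated by two single bonds, with O4 at one end of the chain and C2 at the other. The double bond between C8 and C6 is drawn with C7 and C1 on the same side.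

What does C7 carry? Besides O4 and C8, it bears a silicon atom, and that silicon holds three methoxy groups. So a trimethoxysilyl group sits directly on the carbonyl carbon. And the other atoms of the chain? C8, C6 and C1 each bear one hydrogen, and C2 is a methylene end with two hydrogens. O4 carries nothing beyond its bonds to C7.

Which bonds change? One bond forms: C2-O4, the new bond that joins the two ends of the chain. No bond breaks. The rest is a change of bond order along the chain. C7-O4 drops to a single bond. C6-C8 drops to a single bond, and so does C2-C1. Meanwhile C8-C7 rises to a double bond, and C1-C6 rises to a double bond.

What stands on the right, then? A six-membered ring made of O4, C7, C8, C6, C1 and C2, with one oxygen in it. O4 is now singly bonded to both C7 and C2. C2 is a methylene group in the ring, and the two double bonds of the ring are C7 to C8 and C6 to C1. The trimethoxysilyl group is still on C7, which now stands in the ring next to O4. Neither the silicon nor its methoxy groups take part in any bond change.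

How far a bond has come means the share that it has made of its change in Wiberg bond order between the path's two ends; energies are electronic, at B3LYP-D3(BJ)/def2-SVP, in the gas phase, counted from the minimum at the reactant end of the path. This step's barrier is 11.6 kcal/mol and its reaction energy -9.3 kcal/mol. The saddle point in numbers: C2-O4 2.02 Å (bond order 0.37). The 174 steps of its class, computed alike, have a median of 40% for how far the forming bond has come at the saddle point, and eight of ten lie between 37% and 41%; here it is 35%: this step lies under the lower end of that span. These steps split at their median reaction energy, -22.7 kcal/mol: the more downhill half has its saddle points at a median of 41%, the other half at 39%: 2 points apart, the more downhill half the further along, but step by step the tie is weak (a correlation of -0.45 between reaction energy and progress; short of -0.50): in this class the two halves do not part clearly; this step is of the less downhill half. Three classes computed alike, in the order of their median reaction energies, each with that median and with the median of how far the bonds have come at its saddle points: a 1,3-dipolar cycloaddition of a nitrile sulfide to an alkene, 410 steps: -33.6 kcal/mol, 27%; this step's class, 174 steps: -22.7 kcal/mol, 40%; an ester pyrolysis (syn elimination of an acid from a carboxylic or carbonic ester), 54 steps: +9.6 kcal/mol, 53%. A next step of this step's class has 3 points to allow for around the class's median: eight of ten or more of its steps keep within that. At the more reliable ωB97M-V/def2-TZVP the median reaction energy for the 1,3-dipolar cycloaddition of a nitrile sulfide to an alkene would be about -44 kcal/mol in place of -33.6 kcal/mol.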